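`CC(=O)/[CH:9]=[N+:3](\C)[CH2-:1].FC(F)(F)[CH:4]=[CH2:5]`

The forecaster reasoned that the acetyl group at C9 would pull electron density away from that carbon and leave C1, the unsubstituted methylene end, as the nucleophilic site. As drawn, from left to right, this step is a 1,3-dipolar cycloaddition of an azomethine ylide to an alkene. Partner A is `[CH2-:1]/[N+:3](C)=[CH:9]/C(C)=O`, which bears C1, N3 and C9, and partner B is `[CH2:5]=[CH:4]C(F)(F)F`, which bears C4 and C5. As drawn, C1 is the methylene carbon on N3, C9 is the carbon that bears the acetyl group, C4 carries the trifluoromethyl group and C5 is the terminal alkene carbon. Two bonds form, C9-C4 and C1-C5, and C4-C5 and C9-N3 each drop to a single bond. The product is a five-membered ring that holds one nitrogen.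

The forecaster judged that the trifluoromethyl group would polarise the alkene and make C5 the more electrophilic site. It reasoned that the main orbital interaction should therefore join C1 to C5. The forecaster expected C1-C5 to be clearly advanced at the transition state. C9-C4 was expected to stay longer, since the two substituted carbons would meet there and the acetyl and trifluoromethyl groups would come into contact. The forecaster argued that the acetyl group would stabilise partner A and damp its reactivity, and that partner B would be only moderately activated. It concluded that a real barrier should remain above the complex of the two partners. The forecaster pictured an early transition state, closer to the reactants than to the product, with both forming bonds still long.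

In the calculation, the path runs in one stage. The saddle point on that path has a single imaginary frequency of 276i cm-1. Its geometry has C1-C5 at 2.27 Å at the transition state. The forecast of 2.20 Å for C1-C5 is 0.07 Å shorter than the calculated value and counts as a hit. The second forming bond appears as C9-C4 at 2.62 Å. The forecast of 2.62 Å for C9-C4 is exactly the calculated value and counts as a hit. At the close of the path, the structure has C9-C4 at 1.55 Å at the product end of the path and C1-C5 at 1.55 Å.

The orbitals of the separate partners come next, and the gap from the HOMO of partner B to the LUMO of partner A at B3LYP-D3(BJ)/def2-SVP, 6.9 eV, is larger than the gap from the HOMO of partner A to the LUMO of partner B at B3LYP-D3(BJ)/def2-SVP, 4.4 eV. Turning to the energies, the level is ωB97M-V/def2-TZVP//B3LYP-D3(BJ)/def2-SVP in the gas phase and the energies are given in electronic energy, unless something else is named; a barrier is counted from the complex of the two partners. Reshaping the partners for the saddle point carries a price, and the electronic distortion energy of partner A at B3LYP-D3(BJ)/def2-SVP in the gas phase, 6.5 kcal/mol, and that of partner B, 6.3 kcal/mol, are about the same. Against that price stands an electronic interaction energy of -18.0 kcal/mol between the two distorted partners at the transition state at B3LYP-D3(BJ)/def2-SVP in the gas phase. The climb comes out as a barrier of 4.5 kcal/mol in electronic energy above the complex of the two partners at ωB97M-V/def2-TZVP//B3LYP-D3(BJ)/def2-SVP in the gas phase. The blind forecast of 12.0 kcal/mol for the barrier in electronic energy above the complex of the two partners at ωB97M-V/def2-TZVP//B3LYP-D3(BJ)/def2-SVP in the gas phase lies 7.5 kcal/mol over the calculated value. Over the whole step, the calculation arrives at a reaction energy in electronic energy between the minima at the two ends of the path at ωB97M-V/def2-TZVP//B3LYP-D3(BJ)/def2-SVP in the gas phase that comes to -56.5 kcal/mol.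

Two further measures describe the saddle point, and the charges are IAO charges and the bond orders are of Wiberg's kind, in the IAO basis, at B3LYP-D3(BJ)/def2-SVP. Partner A has given up 0.15 e of charge at the transition state, and partner B has taken up 0.15 e of charge at the transition state. The new bonds appear there as C9-C4 with a bond order of 0.19 at the transition state and C1-C5 with a bond order of 0.32. Within the partners, the structure has C4-C5 with a bond order of 1.62 and C1-N3 with a bond order of 1.37. The motion across the saddle point divides as well: C9-C4 makes up 19% of the stretching of the two forming bonds in the imaginary mode, and C1-C5 makes up 81% of the stretching of the two forming bonds in the imaginary mode. The same structure has a synchronicity of 0.74 at the transition state. C9-C4 has made 16% of its change in bond order at the transition state, and C1-C5 has made 28% of its change in bond order. The two forming bonds have made 22% of their change in bond order on average. The blind forecast that the transition state would be early holds: the transition state is early.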